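How high is the barrier for `N#CC[C:3]#[N+:7][S-:1].O=C/[CH:5]=[CH:6]/c1ccco1>>N#CC[C:3]1=[N:7][S:1][C@@H:6](c2ccco2)[C@@H:5]1C=O`, and how much of its transition state can be worked out from the structures alone?

The forecaster reasoned that the molecule on the left is a high-energy dipole and that its addition should release a great deal of energy. The step drawn here, read from left to right, is a 1,3-dipolar cycloaddition of a nitrile sulfide to an alkene. Partner A is `N#CC[C:3]#[N+:7][S-:1]`, which bears S1, C3 and N7, and partner B is `O=C/[CH:5]=[CH:6]/c1ccco1`, which bears C5 and C6.

Read the drawing atom by atom. C3 carries the cyanomethyl group and is bonded to N7, and N7 is bonded to S1. In partner B, C5 bears the aldehyde group and C6 bears the furan ring. The bonds C3-C5 and S1-C6 form, C3-N7 drops to a double bond, and C5-C6 drops to a single bond. The product as drawn holds a five-membered ring.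

The forecaster concluded that a step of that kind should have an early transition state with both new bonds still long. It reasoned that sulfur is a large atom and that its final bond to carbon should be long. The forecaster expected S1-C6 to stand at a greater separation than C3-C5 at the saddle point. The forecaster guessed a length for each of these two bonds, and it guessed a figure for the barrier as well.

The saddle point in the calculation has a single imaginary frequency of 346i cm-1, and the path runs in one stage. Start with the new carbon-carbon bond. The optimised structures have C3-C5 at 1.52 Å at the product end of the path and C3-C5 at 2.16 Å at the transition state. The forecast of 2.35 Å for C3-C5 was 0.19 Å too long. Turn to the sulfur-carbon bond, which shows S1-C6 at 1.89 Å at the product end of the path and S1-C6 at 2.84 Å at the transition state. The forecast of 2.55 Å for S1-C6 was 0.29 Å too short.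

How far have the bonds come at the saddle point? For this question, by bond order is meant the Wiberg bond order in the IAO basis, by charge the IAO charge, at B3LYP-D3(BJ)/def2-SVP. The bonds already present in the partners show C3-N7 with a bond order of 2.17 at the transition state and C5-C6 with a bond order of 1.43. C3-C5 has covered 30% of the way to its product bond order, and S1-C6 has covered 24% of the way to its product bond order. On average the two forming bonds stand at 27% of their change in bond order. The blind forecast that the transition state would be early holds: the saddle point is early.

Which atoms see their charge shift on the way there? S1 has a charge of -0.08 e on S1 at the reactant end of the path and a charge of 0.02 e on S1 at the transition state. C5 has a charge of -0.21 e on C5 at the reactant end of the path and a charge of -0.22 e on C5 at the transition state.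

What does it cost to bring the partners into the geometry of the saddle point? Energies enter here: barriers are counted from the separated molecules; unless something else is named they are given in electronic energy, in the gas phase, at PBE0-D3(BJ)/def2-TZVP//B3LYP-D3(BJ)/def2-SVP. The electronic distortion energy of partner A at B3LYP-D3(BJ)/def2-SVP in the gas phase, 14.2 kcal/mol, is larger than that of partner B, 5.8 kcal/mol. The two then meet with an electronic interaction energy of -24.1 kcal/mol between the two distorted partners at the transition state at B3LYP-D3(BJ)/def2-SVP in the gas phase.

Which pair of frontier orbitals stands closer in energy? Partner A has the HOMO of partner A at -6.3 eV at B3LYP-D3(BJ)/def2-SVP and the LUMO of partner A at -1.2 eV at B3LYP-D3(BJ)/def2-SVP. Partner B has the HOMO of partner B at -6.4 eV at B3LYP-D3(BJ)/def2-SVP and the LUMO of partner B at -2.3 eV at B3LYP-D3(BJ)/def2-SVP. The gap from the HOMO of partner B to the LUMO of partner A at B3LYP-D3(BJ)/def2-SVP, 5.3 eV, is larger than the gap from the HOMO of partner A to the LUMO of partner B at B3LYP-D3(BJ)/def2-SVP, 4.0 eV.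

Now the height of the climb, beginning with the overall energy of the step. The full step carries a reaction energy in electronic energy between the separate, relaxed molecules of the two sides at PBE0-D3(BJ)/def2-TZVP//B3LYP-D3(BJ)/def2-SVP in the gas phase that comes to -47.4 kcal/mol. The first barrier to look at is a barrier of 7.8 kcal/mol in electronic energy above the complex of the two partners at PBE0-D3(BJ)/def2-TZVP//B3LYP-D3(BJ)/def2-SVP in the gas phase. A second figure for the barrier is a barrier of 3.2 kcal/mol in electronic energy above the separated molecules at M06-2X/def2-TZVP//B3LYP-D3(BJ)/def2-SVP in the gas phase. The barrier in the question comes out as a barrier of -1.9 kcal/mol in electronic energy above the separated molecules at PBE0-D3(BJ)/def2-TZVP//B3LYP-D3(BJ)/def2-SVP in the gas phase. The blind forecast of 13.5 kcal/mol for the barrier in electronic energy above the separated molecules at PBE0-D3(BJ)/def2-TZVP//B3LYP-D3(BJ)/def2-SVP in the gas phase was 15.4 kcal/mol too high.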